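Bonds to make and break in `C[c:5]1[n:1][n:6][n:4](-c2ccc(C#N)cc2)[n:7]1>>C[C:5]#[N+:7][N-:4]c1ccc(C#N)cc1.[N:1]#[N:6]`: C5-N1 and N4-N6 break, and no two atoms that start apart end up newly joined. As drawn, from left to right, this step is a loss of dinitrogen from a 2,5-disubstituted tetrazole to a nitrile imine.

Reactant notes. `C[c:5]1[n:1][n:6][n:4](-c2ccc(C#N)cc2)[n:7]1` is a five-membered ring of one carbon and four nitrogens; going round it, the atoms run C5, N1, N6, N4, N7 and back to C5. Two ring positions carry substituents. C5 bears a methyl group. N4 bears a benzene ring, and that benzene ring has a cyano group para to N4. N1, N6 and N7 have nothing beyond their ring neighbours. The reactant is drawn without formal charges.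

Now the map of the ring. C5 and N4 are not neighbours: N7 stands between them on one side, and N1 and N6 on the other. Both breaking bonds lie on that second side, one at each end of the N1-N6 pair. Cutting them opens the ring and splits it into two molecules.

The small one is `[N:1]#[N:6]`, dinitrogen, with N1 and N6 now joined by a triple bond. The large one is `C[C:5]#[N+:7][N-:4]c1ccc(C#N)cc1`, an open chain of C5, N7 and N4 in which C5-N7 is a triple bond. N7 now carries a formal positive charge, and N4 carries a formal negative charge. The methyl group and the cyanophenyl group are still on C5 and N4, and the cyano group is drawn unchanged on both sides.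

Geometries from B3LYP-D3(BJ)/def2-SVP; on them electronic energies in the gas phase, barriers from the minimum at the reactant end of the path.

-3.3 kcal/mol: by so much this step's barrier moves from B3LYP-D3(BJ)/def2-SVP, 36.8 kcal/mol, to B3LYP-D3(BJ)/def2-TZVP, 33.5 kcal/mol.

That move has a median of -3.4 kcal/mol in its class (55 steps computed alike) and runs from -3.7 kcal/mol to -3.3 kcal/mol in eight of ten: this step lies at the upper edge of that span.

The barrier at B3LYP-D3(BJ)/def2-SVP with the class's median added came within 0.3 kcal/mol of the barrier at B3LYP-D3(BJ)/def2-TZVP in eight of ten or more of these steps: allow for as much on a next step of the class.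

On this step itself 36.8 kcal/mol with the median added gives 33.4 kcal/mol, 0.1 kcal/mol from the 33.5 kcal/mol at B3LYP-D3(BJ)/def2-TZVP: within that allowance; taken as it is, the barrier at B3LYP-D3(BJ)/def2-SVP misses that at B3LYP-D3(BJ)/def2-TZVP by 3.3 kcal/mol; this step is itself among the 55 steps counted.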